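Start with the groups on the reacting atoms of `c1cncc([C:5](COC/[CH:1]=[CH:3]/[CH:9]=[CH2:2])=[CH2:7])c1>>c1cncc([C@@:5]23COC[C@H:1]2[CH:3]=[CH:9][CH2:2][CH2:7]3)c1`: C5 holds a pyridine ring and a methylene group of the tether, C1 holds the tether's other methylene group and one hydrogen, and C2 and C7 are terminal methylene ends.

As drawn, from left to right, this step is an intramolecular Diels-Alder reaction.

Now the chain, atom by atom. The reactant is one open-chain ether, and its oxygen sits between two methylene groups. One of these is bonded to C1, where the diene starts. The diene runs C1, C3, C9, C2, with double bonds at C3-C1 and C2-C9 and a single bond at C9-C3. C3 and C9 each carry one hydrogen. The other methylene group is bonded to C5. The two-carbon partner is the C7-C5 double bond, in the same molecule. C5 has no hydrogen, and its pyridine ring is joined through a ring carbon with one carbon between it and the ring nitrogen. Three atoms link C1 and C5 in the chain: methylene, oxygen, methylene. The pyridine ring's own atoms appear in none of the bonds that change.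

Two bonds form. C2-C7 joins the terminal methylene of the diene to the terminal methylene of the alkene. C1-C5 joins the tethered end of the diene to the carbon bearing the pyridine ring. No bond breaks outright. C9-C3 rises to a double bond. C2-C9 drops to a single bond, C3-C1 drops to a single bond, and C7-C5 drops to a single bond.

The product is bicyclic. A six-membered carbocycle runs C5, C1, C3, C9, C2, C7, and its one double bond is C9-C3. The tether closes a five-membered ring holding C5, a methylene group, the oxygen, the other methylene group and C1. The two rings share the C1-C5 bond. C5 is now a quaternary carbon bearing the pyridine ring, C1, C7 and the tether's methylene group, and C1 keeps its hydrogen.

How far a bond has come means the share that it has made of its change in Wiberg bond order between the path's two ends; energies are electronic, at B3LYP-D3(BJ)/def2-SVP, in the gas phase, counted from the minimum at the reactant end of the path. This step's barrier is 16.1 kcal/mol and its reaction energy -27.8 kcal/mol. The saddle point has C2-C7 at 2.20 Å (bond order 0.41) and C1-C5 at 2.33 Å (bond order 0.25). The 166 steps of its class, computed alike, have a median of 35% for how far the two forming bonds have come at the saddle point, and eight of ten lie between 33% and 38%; here it is 34% on the mean: this step lies at the lower edge of that span, within a point of its end. Halved at the median of their reaction energies, -36.3 kcal/mol, these steps show a median of 34% at the saddle points of the more downhill half and of 37% in the other half: in this class the bonds have come less far at the saddle points of the more downhill steps; this step is of the less downhill half. Three classes, computed alike and ordered by their median reaction energies, each with that median and, behind it, the median of how far the bonds have come at its saddle points: this step's own class, 166 steps: -36.3 kcal/mol, 35%; 142 steps of the kind a loss of carbon dioxide from a beta-lactone ([2+2] cycloreversion to an alkene): -14.7 kcal/mol, 59%; 45 steps of the kind a loss of dihydrogen from a cyclohexa-1,4-diene to an arene: -3.4 kcal/mol, 47%. A next step of this step's class has 3 points to allow for around the class's median: eight of ten or more of its steps keep within that; less far the more downhill that next step is.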